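A: In `CO[C:1]1=[C:4](OC)[C@@H:9](F)[C:8]1=O>>CO[C:1](/[C:4](OC)=[CH:9]/F)=[C:8]=O`, which bonds have to be made and which have to be broken between the labelled atoms?

B: C8-C9 has to break, and no atom takes on a partner it lacked in the reactant. As drawn, from left to right, this step is an electrocyclic ring opening of a cyclobutenone to a vinylketene. Let us take the left side slowly. The reactant is a four-membered carbon ring with one ring double bond and one ketone carbonyl group. The ring double bond joins C1 and C4, and each of these two carbons carries a methoxy group. C8 is the carbonyl carbon, bonded to C1 and to C9. C9 is the drawn stereocentre, and it carries a fluorine atom and a hydrogen atom beside its bonds to C4 and C8. On the right side the ring is gone: the product is an open chain of four carbons, C8, C1, C4 and C9 in that sequence, and the oxygen on C8 ends a ketene unit. C8-C1 rises to a double bond. C4-C9 rises to a double bond. C9 is now an alkene carbon with three neighbours: C4, the fluorine and the hydrogen. C1-C4 drops to a single bond, the link between the ketene unit and the fluorine-bearing end.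

Electronic energies in the gas phase are used throughout; the geometries come from B3LYP-D3(BJ)/def2-SVP and stay the same at both levels; by reaction energy is meant the difference between the minima at the two ends of the path. This step's reaction energy is 20.1 kcal/mol at B3LYP-D3(BJ)/def2-SVP and 22.6 kcal/mol at ωB97M-V/def2-TZVP: the reaction energy shifts by +2.5 kcal/mol. Over 127 counted steps of this class, the median shift is +3.3 kcal/mol, with eight of ten between +1.9 kcal/mol and +5.0 kcal/mol; among those counted, this step lies inside that span. As to a further step of the class, add 3.3 kcal/mol to its reaction energy at B3LYP-D3(BJ)/def2-SVP to estimate the one at ωB97M-V/def2-TZVP, with a margin of 1.7 kcal/mol (how far the span above reaches from its median); the margin tells how well the one level can stand in for the other in this class, not how accurate either is. On this step: 20.1 kcal/mol plus 3.3 kcal/mol gives 23.4 kcal/mol, where ωB97M-V/def2-TZVP gives 22.6 kcal/mol; 0.8 kcal/mol apart, inside the margin.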